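In `[N-:9]=[N+:4]=[O:5].CC(C)(C)OC(=O)[C:7](C)=[CH2:8]>>CC(C)(C)OC(=O)[C@@:7]1(C)[N:9]=[N:4][O:5][CH2:8]1` two bonds have to be made, O5-C8 and N9-C7, and no bond has to break outright: what gives way is the second link of O5-N4 and of C8-C7, each of which drops to a single bond. One reactant is nitrous oxide, an unbranched chain of three atoms with N4 in the middle bearing a formal positive charge, N9 at the end bearing the formal negative charge, and O5 as the uncharged end. The other reactant is the tert-butyl ester of methacrylic acid, an alkene whose two carbons differ as drawn. C8 is a bare methylene end with two hydrogens. C7 has no hydrogen: it carries a methyl group and the carbonyl carbon of the ester, whose second oxygen holds the tert-butyl group. The product contains a new ring of five atoms and has no formal charges. In it, O5 has two single bonds, and C7 bears four different substituents and is a stereocentre, drawn as one configuration.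

We have computed 33 reactions of this reaction's class ourselves and counted them into a card (a summary in numbers, counted over reactions of one class); as drawn, each of them is a 1,3-dipolar cycloaddition of nitrous oxide to an alkene; without exception they pair nitrous oxide with N-allylmaleimide, or a monosubstituted or 1,1-disubstituted alkene; of each the card counts the path that bonds the substituted carbon of the alkene to the nitrogen end of the dipole. Energies are electronic energies at ωB97M-V/def2-TZVP//B3LYP-D3(BJ)/def2-SVP in the gas phase; a barrier counts from the separated molecules. With 28.8 kcal/mol as their median, eight of ten of the card's barriers fall between 27.2 kcal/mol and 31.8 kcal/mol. The card's test on itself: each member is left out in turn and given the median of the others; the mean absolute error is 1.6 kcal/mol, and 73% of the estimates lie within two kcal/mol. Without this reaction in the count the card's median, its estimate, is 28.8 kcal/mol. Computed, this reaction's barrier comes to 28.1 kcal/mol. That lies inside the span of the card's middle eight tenths. The estimate is 0.7 kcal/mol too high; this miss is smaller than the card's mean error, 1.6 kcal/mol. At the saddle point, eight of ten of the card's reactions show O5-C8 at 1.97 Å to 2.07 Å; estimate 2.02 Å, calculation 1.98 Å; eight of ten of the card's reactions show N9-C7 at 2.02 Å to 2.07 Å; estimate 2.05 Å, calculation 2.07 Å.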